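I start with the drawing, `CC[C:1]1=[CH:3][CH2:8][N:6]=[N:7][CH2:4]1`. The ring has six atoms. An ethyl group sits on C1. C1 carries the ring double bond to C3. C4 is a methylene next to C1, and C8 is a methylene next to C3. N6 and N7 are doubly bonded to each other and span the gap between the two methylene carbons.

Now the bond changes. Two bonds break: C8-N6 and C4-N7. C8-C3 rises to a double bond. C1-C4 rises to a double bond. C3-C1 drops to a single bond. N7-N6 rises to a triple bond. The nitrogens leave as `N#N`. The four carbons of the ring stay joined in `[CH2:8]=[CH:3][C:1](=[CH2:4])CC`, with the ethyl group still on C1.

What would one expect from the structures alone? The forecaster reasoned that a weak azo double bond would give way to the very strong triple bond of dinitrogen. It concluded that the step would be strongly downhill. It expected an early transition state for such a step. The forecaster reasoned that this driving force would put the barrier below that of a hydrocarbon fragmentation of the same kind. The ethyl group would add a slight asymmetry. The forecaster assumed that this alkyl group would donate electrons and enlarge the orbital coefficient at the C4 end. It reasoned that C4-N7 would therefore linger, so C8-N6 should change before C4-N7. It pictured a single concerted transition state with no intermediate, so the path should run in one stage.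

I will walk the path from the reactant end and check each of these in turn. I fix my terms before I touch an energy. Unless something else is named, an energy here is an electronic energy at B3LYP-D3(BJ)/def2-SVP in the gas phase, and a barrier is counted from the minimum at the reactant end of the path. One more convention applies to the bonds: bond orders are Wiberg bond orders in the IAO basis.

The atoms to watch are the two carbons that hold on to the nitrogens. I take a point on the climb. At 24% of the stretch of the path in which the bonds change the electronic energy at B3LYP-D3(BJ)/def2-SVP in the gas phase is 10.1 kcal/mol above the minimum at the reactant end of the path, with C8-N6 at 1.80 Å (bond order 0.64), C4-N7 at 1.80 Å (0.65).

Next I go to the top. How high is it? The calculation finds a barrier of 10.4 kcal/mol in electronic energy above the minimum at the reactant end of the path at B3LYP-D3(BJ)/def2-SVP in the gas phase. Right beside it stands a barrier of 13.6 kcal/mol in electronic energy above the minimum at the reactant end of the path at ωB97M-V/def2-TZVP//B3LYP-D3(BJ)/def2-SVP in the gas phase. The blind forecast of 30.0 kcal/mol for the barrier in electronic energy above the minimum at the reactant end of the path at B3LYP-D3(BJ)/def2-SVP in the gas phase lies 19.6 kcal/mol over the calculated value.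

Where is the top on the path? The transition state lies at 28% of the stretch of the path in which the bonds change. I turn to its position. The blind forecast that the transition state would be early holds: judged by how far the bond changes have come, the transition state is early.

Now I ask about the two breaking bonds. Do they go one after the other? I compare their midpoints. C8-N6 reaches half of its change at 35% of the stretch of the path in which the bonds change, and C4-N7 reaches half of its change at 36% of that stretch. I check the saddle point itself as well. C8-N6 and C4-N7 are about equally far along at the transition state. Turning to the sequence, the blind forecast that C8-N6 would change before C4-N7 along the path does not hold: along the path C8-N6 and C4-N7 change together.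

I walk on to the far end of the path. The same two bonds are still what I look at. At 97% of the stretch of the path in which the bonds change the electronic energy at B3LYP-D3(BJ)/def2-SVP in the gas phase is 20.3 kcal/mol below the minimum at the reactant end of the path, with C8-N6 at 2.51 Å (bond order 0.05), C4-N7 at 2.51 Å (0.06).

One question remains, the shape of the whole path. The blind forecast that the path would run in one stage holds: the path runs in one stage.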